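A methyl ester group and a dimethylamide group stand next to the reacting atoms in `COC(=O)[C:9]1=[C:8](C(=O)N(C)C)[C@@H:6]2O[C@H:4]1[CH:3]=[CH:7]2>>COC(=O)[c:9]1[c:8](C(=O)N(C)C)[cH:6]o[cH:4]1.[CH:7]#[CH:3]`. The step drawn here, read from left to right, is a retro-Diels-Alder loss of an alkyne from a 7-oxanorbornadiene to a furan.

What is the molecule on the left? The reactant `COC(=O)[C:9]1=[C:8](C(=O)N(C)C)[C@H:6]2[CH:7]=[CH:3][C@@H:4]1O2` is a bicycle with C4 and C6 as its bridgehead carbons, each bearing one hydrogen. Three bridges link these two carbons: a single oxygen atom, the two-carbon bridge C3-C7 with its double bond, and the two-carbon bridge C8-C9 with its double bond.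

Where exactly do the two groups sit? C9, bonded to C4, carries the ester group. C8, bonded to C6, carries the dimethylamide group. C3 and C7 carry one hydrogen each.

What stands on the right? There are two separate molecules. The five-membered ring of `COC(=O)[c:9]1[cH:4]o[cH:6][c:8]1C(=O)N(C)C` holds the oxygen together with C4, C6, C8 and C9, and this furan has its two carbonyl groups on the neighbouring ring carbons C8 and C9. The second product, `[CH:7]#[CH:3]`, is acetylene, built from C3 and C7.

Which bonds are gone, and which are new? C6-C7 and C4-C3 break; these are the two links that tied the C3-C7 unit to the bridgeheads. No bond joins a pair of atoms that stood apart in the reactant.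

What becomes of the bonds between atoms that stay joined? C3-C7, a double bond in the reactant, is the triple bond of acetylene. With the furan written in alternating bonds, C6-C8 and C9-C4 each rise to a double bond, and C8-C9 drops to a single bond.

One set of geometries, optimised at B3LYP-D3(BJ)/def2-SVP, serves both levels; by reaction energy is meant the difference between the separate, relaxed molecules of the two sides; the comparison is of electronic energies in the gas phase.

At M06-2X/def2-TZVP this step's reaction energy is 14.9 kcal/mol; at ωB97M-V/def2-TZVP it is 19.2 kcal/mol: the reaction energy shifts by +4.3 kcal/mol.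

Over 242 counted steps of this class, the median shift is +4.5 kcal/mol and eight of ten fall between +3.7 kcal/mol and +5.5 kcal/mol; among those counted, this step lies inside that span.

For a further step in this class, its reaction energy at M06-2X/def2-TZVP plus 4.5 kcal/mol stands for the one at ωB97M-V/def2-TZVP, allowing 1.0 kcal/mol (how far that span reaches from its median); that margin is on the change of level alone.

This step by the rule: 14.9 kcal/mol plus 4.5 kcal/mol comes to 19.4 kcal/mol; the value computed at ωB97M-V/def2-TZVP is 19.2 kcal/mol, a gap of 0.2 kcal/mol, inside the margin.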